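Notes to self on the enamine plus ynone step. What the forecaster could see: the two drawn reactants, the drawn product, the list of bonds that change, and the level and medium that were asked for. What it could not see: any energy, any length, any bond order from the calculation.

The structures are `C/[CH:5]=[CH:2]\N` and `C#[C:6][C:4](C)=O`, giving `C#[C:6][C@@H:2](N)[C@@H:5](C)[C:4](C)=O`. For naming, partner A is `C#[C:6][C:4](C)=O`, which bears C4 and C6, and partner B is `C/[CH:5]=[CH:2]\N`, which bears C2 and C5. Reading the drawings: C4 is the carbonyl carbon, C6 is the alkyne carbon attached to it, C2 carries the amino group and C5 carries a methyl group. C4-C5 forms, C6-C2 forms, C4-C6 breaks. The ketone is still there in the product, and the alkynyl group has moved from C4 to C2. The reacting atoms C4, C5, C2 and C6 make a ring of four atoms at the transition state.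

Now the forecast. The forecaster pictured C5 pushing electrons onto C4 while the alkynyl carbon travels over to C2. It reasoned that the amino lone pair would support positive character at C2, and that the carbonyl oxygen would take up the incoming electrons. It thought the alkynyl carbon should tolerate some negative charge in flight. The forecaster argued that a four-centre arrangement with several bonds changing at once should overlap poorly, and that the missing solvent would leave the charge separation untempered. From that it expected a barrier that costs something but stays within reach. The forecaster judged that all the changing bonds would have to be engaged at once. It also thought the reaction would not release much energy, so it expected a central transition state. Both C4-C5 and C4-C6 were expected to be long, stretched contacts there.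

On to the geometry of the saddle point. The optimised structure has C4-C5 measuring 1.60 Å at the transition state, against C4-C5 measuring 1.54 Å at the product end of the path. The blind forecast of 2.05 Å for C4-C5 at the transition state came out 0.45 Å too long. The bond that has to go is next: the saddle point shows C4-C6 measuring 1.79 Å, starting from C4-C6 measuring 1.46 Å at the reactant end of the path. For this length, the blind forecast of 2.00 Å for C4-C6 at the transition state came out 0.21 Å too long. The remaining contact of the ring appears as C6-C2 measuring 2.24 Å.

How far has each bond come? A convention to note: the charges are IAO charges and the bond orders are of Wiberg's kind, in the IAO basis, at B3LYP-D3(BJ)/def2-SVP. In those terms, C4-C5 has covered 87% of the way to its product bond order at the transition state, while C4-C6 has covered 42% of the way to its product bond order. For the alkynyl arrival, C6-C2 has covered 21% of the way to its product bond order. Averaging, the three forming and breaking bonds have made 50% of their change in bond order on average. On the look of the saddle point, the blind forecast that the transition state would be central holds: this is a central transition state. Charge flow is worth noting too: partner A has taken up 0.54 e of charge at the transition state.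

Energies now, with the convention stated once: the level is M06-2X/def2-TZVP//B3LYP-D3(BJ)/def2-SVP in the gas phase and the energies are given in electronic energy, unless something else is named; a barrier is counted from the complex of the two partners. The calculation finds a reaction energy of -17.5 kcal/mol in electronic energy between the minima at the two ends of the path at M06-2X/def2-TZVP//B3LYP-D3(BJ)/def2-SVP in the gas phase. At this level, the reaction releases more energy than the forecaster expected. Pulling the saddle point apart into its two fragments, the electronic distortion energy of partner B at B3LYP-D3(BJ)/def2-SVP in the gas phase, 33.7 kcal/mol, is smaller than that of partner A, 53.1 kcal/mol. Set against this stands an electronic interaction energy of -45.7 kcal/mol between the two distorted partners at the transition state at B3LYP-D3(BJ)/def2-SVP in the gas phase. The climb itself comes out as a barrier in electronic energy above the complex of the two partners at M06-2X/def2-TZVP//B3LYP-D3(BJ)/def2-SVP in the gas phase that comes to 48.6 kcal/mol. The blind forecast of 33.0 kcal/mol for the barrier in electronic energy above the complex of the two partners at M06-2X/def2-TZVP//B3LYP-D3(BJ)/def2-SVP in the gas phase came out 15.6 kcal/mol too low.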